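`CC1(C)C[C@@:4]2(C)[N:7]=[N:1][C@@H:9]1[N:5]=[N:8]2>>CC1(C)C[C:4](C)=[N:7][N:1]=[CH:9]1.[N:5]#[N:8]`

`C[C@]1([N+](=O)[O-])C[C@:4]2(C)[N:7]=[N:1][C@H:9]1[N:5]=[N:8]2>>C[C@]1([N+](=O)[O-])C[C:4](C)=[N:7][N:1]=[CH:9]1.[N:5]#[N:8]`

One class holds both reactions shown: taken from left to right as drawn, either one is a retro-Diels-Alder loss of dinitrogen from the bridged adduct of an azine and an alkene or allene.

Single change between the two structures: the ring carbon that carries two methyl groups in the methyl member carries one methyl group and one nitro group in the nitro member. The rest of these notes on the drawing applies to both members. Left-hand side: one bridged molecule, its bridgeheads C4 and C9 joined by three bridges, namely the nitrogen pair N7 and N1, the nitrogen pair N8 and N5, and a two-carbon bridge. Right-hand side: two molecules, a six-membered ring with two adjacent nitrogens, and dinitrogen. The ring runs through C4, N7, N1, C9 and the two carbons of the old bridge; N5 and N8 make up the dinitrogen. Bonds gone: C4-N8 and N5-C9 break. Bonds changed: C4-N7 and C9-N1 rise to double bonds, N8-N5 rises to a triple bond, and N1-N7 drops to a single bond. Now the changed group. On the left-hand side it stands on the bridge carbon next to C9, and a methylene lies between that carbon and C4. On the right-hand side it stands on the ring carbon next to C9, with that methylene between it and C4.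

A difference of 1.0 kcal/mol or less is too close to call; above that, the lower reaction energy is the more negative or less positive one; one definition serves both members: right-hand side less left-hand side, taken between the separate, relaxed molecules of the two sides; the four reaction energies are computed at B3LYP-D3(BJ)/def2-SVP for the gas phase; the structures of reactants and products were optimised once, at B3LYP-D3(BJ)/def2-SVP, and their harmonic frequencies come from that level too; each free energy is that of ideal gases at 1 atm and 298.15 K; where one molecule becomes two, vibration is traded for the free motion of a further molecule, and the entropy so gained puts the reaction energy in free energy below the electronic one.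

For the reaction energy in electronic energy the calculation returns -32.5 kcal/mol for the methyl member and -34.3 kcal/mol for the nitro member: the nitro member is lower in reaction energy by 1.8 kcal/mol.

The methyl member's reaction energy in free energy amounts to -47.8 kcal/mol, the nitro member's to -49.5 kcal/mol; the two differ by 1.7 kcal/mol, with the nitro member the lower.

Subtracting the methyl member's reaction energy from the nitro member's gives the energy of a formal exchange: the nitro member's reaction forwards, the methyl member's backwards.

The shifts from electronic energy to free energy are -15.3 kcal/mol (the methyl member) and -15.2 kcal/mol (the nitro member); with its sign, the difference is -1.8 kcal/mol before and -1.7 kcal/mol after the change, 0.1 kcal/mol apart.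

Within the class (416 counted pairs from 385 reactions), the median sizes are 15.3 kcal/mol for the shift of a reaction energy and 0.2 kcal/mol for the change of a difference; in eight pairs out of ten the change stays at 0.4 kcal/mol or less; for the 191 pairs that can be ranked in electronic energy, the ranking in free energy is the same in 174, reversed in none and too close to call in 17; this pair was itself counted for the class.

If a further pair from the class is to be judged, no correction is applied: the difference in electronic energy is taken over in free energy, and eight times out of ten that misses by 0.4 kcal/mol or less; the lower member stays the lower in 174 of 191 pairs that can be ranked; a difference changes by 0.2 kcal/mol in the median, a reaction energy on its own shifts by 15.3 kcal/mol: at least twice as much; the counts compare one setting with the other and give no verdict on the harmonic treatment.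

This pair's own difference changes by 0.1 kcal/mol between the two settings, within the rule's 0.4 kcal/mol; in electronic energy as in free energy, the lower reaction energy belongs to the nitro member.

How often such an estimate holds was counted on some computed cases of the class; for further cases it may hold less often.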